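Before any number is asked for, what do the structures put on the reacting atoms? The reaction as drawn is `O=C(c1cccc([C:7]#[N+:3][S-:2])c1)C(F)(F)F.CO[CH:8]=[CH2:9]>>CO[C@H:8]1[C:7](c2cccc(C(=O)C(F)(F)F)c2)=[N:3][S:2][CH2:9]1`. On the nitrile sulfide side, C7 carries a benzene ring, and that ring holds a trifluoroacetyl group meta to C7. N3 bears the formal positive charge and S2 the formal negative charge. On the alkene side, C8 carries a methoxy group and one hydrogen, while C9 is a methylene end. Two bonds form, C7-C8 and S2-C9. C8-C9 drops to a single bond. C7-N3 is drawn triple on the left and double on the right. The product holds a five-membered ring, with the methoxy group on C8, next to C7, and the sulfur bonded to C9.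

The step drawn here, read from left to right, is a 1,3-dipolar cycloaddition of a nitrile sulfide to an alkene.

What has to be known before a barrier for this step means anything? First, the level that supplied the structures: the saddle point and the minima on both sides were optimised at B3LYP-D3(BJ)/def2-SVP, and every other level here is a single point on those structures. The level is B3LYP-D3(BJ)/def2-SVP in the gas phase and the energies are given in electronic energy, unless something else is named; a barrier is counted from the separated molecules.

How high is the saddle point at the geometry's own level? The calculation finds a barrier of 6.3 kcal/mol in electronic energy above the separated molecules at B3LYP-D3(BJ)/def2-SVP in the gas phase. And what separates the two ends of the step? Here the answer is a reaction energy of -42.2 kcal/mol in electronic energy between the separate, relaxed molecules of the two sides at B3LYP-D3(BJ)/def2-SVP in the gas phase.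

A sceptic asks next whether these values survive a change of level. Does the barrier keep its value when both functional and basis set are replaced? Take M06-2X/6-311+G(d,p). Its single points give a barrier of 11.5 kcal/mol in electronic energy above the separated molecules at M06-2X/6-311+G(d,p)//B3LYP-D3(BJ)/def2-SVP in the gas phase. How large is the shift against the geometry's own level? Going from B3LYP-D3(BJ)/def2-SVP to M06-2X/6-311+G(d,p)//B3LYP-D3(BJ)/def2-SVP, in electronic energy in the gas phase, raises the barrier, counted from the separated molecules, by 5.2 kcal/mol. What of the two ends of the step? For them the same treatment gives a reaction energy of -45.7 kcal/mol in electronic energy between the separate, relaxed molecules of the two sides at M06-2X/6-311+G(d,p)//B3LYP-D3(BJ)/def2-SVP in the gas phase.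

One test remains: what happens when the basis set of the geometry's own level stays and the functional alone is replaced? The saddle point now comes out with a barrier of 5.6 kcal/mol in electronic energy above the separated molecules at PBE0-D3(BJ)/def2-SVP//B3LYP-D3(BJ)/def2-SVP in the gas phase. The two ends of the step are separated by a reaction energy of -50.8 kcal/mol in electronic energy between the separate, relaxed molecules of the two sides at PBE0-D3(BJ)/def2-SVP//B3LYP-D3(BJ)/def2-SVP in the gas phase. And the shift in the barrier? Going from B3LYP-D3(BJ)/def2-SVP to PBE0-D3(BJ)/def2-SVP//B3LYP-D3(BJ)/def2-SVP, in electronic energy in the gas phase, moves the barrier, counted from the separated molecules, by 0.7 kcal/mol, which counts as about the same.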